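Let us begin with what stands on the board. We have two molecules, `C[c:5]1o[c:2](C)[cH:8][cH:4]1` and `FC[CH:9]=[O:1]`. In the five-membered ring, C5 and C2 each carry a methyl group and each is bonded to the ring oxygen, while C4 and C8 each carry a hydrogen. In the other molecule, C9 is double-bonded to O1 and carries one hydrogen and a fluoromethyl group. Next to C9, then, sits the fluorine-bearing carbon, and next to C5 and C2 sit the methyl carbons.

Now the reaction as drawn: `C[c:5]1o[c:2](C)[cH:8][cH:4]1.FC[CH:9]=[O:1]>>C[C@:5]12O[C@:2](C)([CH:8]=[CH:4]1)[O:1][C@@H:9]2CF`. Two bonds form, C5-C9 and C2-O1. The drawing changes around them too: C5-C4 and C8-C2 each drop to a single bond, C4-C8 rises to a double bond, and C9-O1 drops to a single bond. In the product the ring oxygen still bridges C5 and C2, and a new six-membered ring runs through C5, C9, O1, C2, C8 and C4.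

So where is the fork? Both paths make the same bonds between the same atoms, and they go by the names endo and exo. The endo path leads to `C[C@:2]12[CH:8]=[CH:4][C@:5](C)(O1)[C@@H:9](CF)[O:1]2`, and the exo path leads to `C[C@:2]12[CH:8]=[CH:4][C@:5](C)(O1)[C@H:9](CF)[O:1]2`. The two drawings differ in the configuration at C9, the carbon that bears the fluoromethyl group.

What would one expect from the structures alone? The forecaster reasoned that the methyl groups on C5 and C2 would not separate endo from exo, since both paths would carry them alike. The forecaster judged that the distinction would rest on where the fluoromethyl group would go. It reasoned that the endo arrangement would bring that group beneath the diene and close to the methyl group on C5. It reasoned that the exo arrangement would give that group more room. The forecaster argued that a saturated group would earn no reward from the endo placement and would act as a pure burden. The forecaster expected that the exo path would have the lower barrier, by a small margin.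

Unless the sentence names something else, read every energy as electronic energy at ωB97M-V/def2-TZVP on geometries from B3LYP-D3(BJ)/def2-SVP in the gas phase and every barrier as measured from the separated molecules. The blind forecast that the exo path would have the lower barrier does not hold: the barrier in electronic energy above the separated molecules at ωB97M-V/def2-TZVP//B3LYP-D3(BJ)/def2-SVP in the gas phase on the exo path, 18.7 kcal/mol, is higher than that on the endo path, 17.0 kcal/mol. On the size of the gap, the blind forecast of 1.2 kcal/mol for the gap by which the exo path would lie below the other, both barriers taken in electronic energy above the separated molecules at ωB97M-V/def2-TZVP//B3LYP-D3(BJ)/def2-SVP in the gas phase, came out 2.9 kcal/mol too large.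

With those barriers on the board, we walk each path to its transition state and ask how far the two new bonds have come. Charges are IAO charges and bond orders are Wiberg bond orders in the IAO basis, at B3LYP-D3(BJ)/def2-SVP.

Take the endo path: the optimised structure has lengths of 1.86 Å for C5-C9 and 2.02 Å for C2-O1 at the endo transition state. Setting the two new bonds against each other, C5-C9 is further along than C2-O1 at the endo transition state. Turn to the exo path, where the calculation has lengths of 1.90 Å for C5-C9 and 2.04 Å for C2-O1 at the exo transition state. The same pairing on this path tells us that C5-C9 is further along than C2-O1 at the exo transition state. As for the place of the saddle point along the way, the transition state is central in both paths.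

Now the two paths side by side: the endo path is favoured over the exo path, of the paths computed, and the barrier in electronic energy above the separated molecules at ωB97M-V/def2-TZVP//B3LYP-D3(BJ)/def2-SVP in the gas phase of the endo path lies 1.7 kcal/mol below that of the exo path.

Where do the two transition states differ? We look at the new bond at C9, and here C5-C9 at the exo transition state, 1.90 Å, is longer than that bond at the endo transition state, 1.86 Å. Going through the remaining reacting atoms, the two paths are about the same in the C2-O1 distance, the charge on C5, the charge on C2, the charge on C9 and the charge on O1, all at the transition state.

At the product side, the reaction energy in electronic energy between the separate, relaxed molecules of the two sides at ωB97M-V/def2-TZVP//B3LYP-D3(BJ)/def2-SVP in the gas phase on the exo path, -4.9 kcal/mol, and that on the endo path, -4.2 kcal/mol, are about the same. One last pair of barriers goes on the board: the barrier in electronic energy above the separated molecules at B3LYP-D3(BJ)/def2-SVP in the gas phase on the endo path, 14.7 kcal/mol, is lower than that on the exo path, 16.1 kcal/mol.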